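Are the two new carbon-carbon bonds in this step equally long at the transition state? Here is the step as drawn: `C1(=O)c2c(c3c4cc(ccc4[nH]c3c3c2CCC3)CNC(=O)c2ccc(-[c:6]3[n:1][n:5][c:7](C)[n:11][n:4]3)cc2)CN1.[CH:2]1=[CH:10]CC1>>[N:11]1[C@@:7]2([C@H:10]3CC[C@H:2]3[C@@:6](c3ccc(cc3)C(NCc3ccc4[nH]c5c6c(CCC6)c6c(c5c4c3)CNC6=O)=O)([N:1]=[N:5]2)[N:4]=1)C`. The drawing shows a cycloaddition of an alkene to a tetrazine, as far as the bicycle that still holds nitrogen.

Start with the substrate. Its central ring has six members, four nitrogens and two carbons, and the two carbons, C6 and C7, stand opposite each other. C7 carries a methyl group. C6 carries a benzene ring, and an amide on that benzene ring links it to a large fused ring system. The cyclobutene offers its double bond, C2-C10, and each of those two carbons bears the same groups: one hydrogen and one ring carbon.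

Now the bond changes. C6-C2 forms, and C7-C10 forms. C2-C10 turns into a single bond. N5-N1 and N4-N11 rise to double bonds, while the four ring bonds at C6 and C7 drop to single bonds. In the product, C2 and C10 bridge the old ring, and the four-membered ring remains. OrbMol v2 (a neural network potential) gave the energies and geometries. The potential was built to copy ωB97M-V/def2-TZVPD. A small network trained on related steps at the potential's target DFT level corrected both geometries and energies.

The two ring carbons differ in their groups, and the two alkene carbons do not. So what do the new bonds look like at the transition state? C6-C2 at the transition state, 2.20 Å, is longer than C7-C10, 2.11 Å. For comparison, the computation gives a C6-C2 distance of 1.55 Å in the path's last minimum and C7-C10 at 1.54 Å at the product end of the path.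

Lengths are one measure, and bond orders are another: GFN2-xTB provided the Wiberg bond orders and the charges. The new bonds carry a bond order of 0.26 for C6-C2 in the transition state and a bond order of 0.31 for C7-C10. The alkene bond shows a bond order of 1.53 for C2-C10.

How do the bonds of the central ring look in that same structure? At C6 there is a bond order of 1.24 for N1-C6 and a bond order of 1.23 for C6-N4. At C7 there is a bond order of 1.23 for C7-N5 and a bond order of 1.23 for C7-N11. The nitrogen pairs have a bond order of 1.54 for N5-N1 and a bond order of 1.54 for N4-N11.

Which molecule gives up charge? The cyclobutene has given up electron density at the transition state, and the substrate has taken up electron density at the saddle point.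

Then comes the question of cost. Before any energy comes the setting: gas-phase electronic energy, with barriers counted from the isolated molecules. How high does the barrier lie? The calculation yields an 8.6 kcal/mol barrier. And where does the step come out? The two sides differ by a -29.7 kcal/mol reaction energy between the isolated, relaxed molecules of both sides. The path started from one starting conformer.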